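Which groups sit on the reacting atoms? The step as drawn is `C=[C:5]=[CH:9][N:1]=[C:4]=O>>C=[C:5]1[N:1]2[C:4](=O)[CH:9]12`: C5 carries a terminal methylene group, C9 one hydrogen, C4 an oxygen. A class here gathers steps in which the same bonds change; in this step a carbon-carbon bond forms, a carbon-nitrogen bond forms, a carbon-carbon double bond becomes a single bond and a carbon-nitrogen double bond becomes a single bond; its fellow members are steps that start from one molecule, from a public data set, recomputed here. The class takes in which changing bonds share an atom and leaves out all else in a structure; in size the members go up to 9 non-hydrogen atoms.

What kind of molecule goes in? The reactant `C=[C:5]=[CH:9][N:1]=[C:4]=O` is an open chain of six non-hydrogen atoms: an allene with C5 at its centre and C9 at one end, joined through C9 to N1, the nitrogen of an isocyanate group whose central carbon is C4.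

Which bonds change between these atoms? Two bonds form: C9-C4 joins the allene end to the isocyanate carbon, and N1-C5 joins the nitrogen to the allene centre. C9-C5 drops to a single bond, and N1-C4 drops to a single bond.

What is new in the product? The product `C=[C:5]1[CH:9]2[C:4](=O)[N:1]12` is bicyclic: two three-membered rings share the C9-N1 bond, one completed by C5 and the other by C4. N1 now bears three ring bonds, and C9 bears three ring bonds and its hydrogen; C5 and C4 each hold two ring bonds and a double bond, to the methylene carbon and to oxygen.

On geometries from B3LYP-D3(BJ)/def2-SVP throughout: electronic energies in the gas phase, with barriers from the minimum at the reactant end of the path. From B3LYP/def2-SVP to B3LYP-D3(BJ)/def2-SVP this step's barrier goes from 70.6 kcal/mol to 70.2 kcal/mol: by -0.4 kcal/mol. Among the 91 steps of its class computed alike the median move is -0.4 kcal/mol; between -1.6 kcal/mol and +0.5 kcal/mol lie eight of ten: this step lies inside that span. A small median move, -0.4 kcal/mol: the allowance is what to mind; for a next step of this class computed alike, add the class's median to its barrier at B3LYP/def2-SVP and allow 1.2 kcal/mol either way for the barrier at B3LYP-D3(BJ)/def2-SVP: eight of ten or more of the counted steps lay inside. On this step itself the barrier at B3LYP/def2-SVP lies 0.4 kcal/mol from the one at B3LYP-D3(BJ)/def2-SVP; the median added brings it to 70.2 kcal/mol, 0.0 kcal/mol away: within the allowance. This step belongs to the 91 steps counted.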